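How do I read this step from its structures, and what can I say about its reaction energy?

Begin with the groups at the reacting atoms, which can be read straight from the drawing: `[CH2:4]=[S+:3][O-:2].C[C:1]#[C:7]c1cccc(C#N)c1>>C[C:1]1=[C:7](c2cccc(C#N)c2)[O:2][S:3][CH2:4]1`.

The step drawn here, read from left to right, is a 1,3-dipolar cycloaddition of a sulfine (a thiocarbonyl oxide) to an alkyne.

The left side has two separate molecules. The sulfine `[CH2:4]=[S+:3][O-:2]` is a chain of three heavy atoms: the methylene end C4, with two hydrogens on it, is double-bonded to S3, which carries a formal positive charge, and S3 is singly bonded to O2, which carries a formal negative charge. The alkyne `C[C:1]#[C:7]c1cccc(C#N)c1` has its triple bond between C1 and C7, and neither of these carbons bears a hydrogen. C1 carries a methyl group. C7 carries a benzene ring, and that ring has a cyano group in the meta position.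

The right side has one molecule, `C[C:1]1=[C:7](c2cccc(C#N)c2)[O:2][S:3][CH2:4]1`, a neutral ring of five atoms running C1, C7, O2, S3, C4. Two bonds are new there. C4-C1 forms between the methylene end and the alkyne carbon with the methyl group. O2-C7 forms between the oxygen and the alkyne carbon with the benzene ring. C4-S3 drops to a single bond. C1-C7, triple on the left, is a double bond in the ring. The formal charges on S3 and O2 are absent on the right.

In this class two molecules become one; a reaction energy here is the product side's energy less the reactant side's, taken between the separate, relaxed molecules of the two sides; the level is B3LYP-D3(BJ)/def2-SVP in the gas phase, for geometries and harmonic frequencies too; each species counts as an ideal gas at 1 atm, 298.15 K.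

The correction of this step is +18.2 kcal/mol: its reaction energy is -61.4 kcal/mol in electronic energy and -43.2 kcal/mol in free energy.

+14.8 kcal/mol is the entropy term by itself: two freely moving molecules have become one, which trades translation and rotation for vibration; the remaining +3.4 kcal/mol of the correction comes from zero-point energy and thermal enthalpy.

Leaving the class aside and counting all 22,021 computed steps in which two molecules become one, none larger than 28 non-hydrogen atoms, around a median of +18.1 kcal/mol, four in five of the corrections lie from +16.1 kcal/mol to +19.7 kcal/mol; a step of an unknown class can go by this: add 18.1 kcal/mol to its electronic reaction energy, give or take 2.0 kcal/mol. That margin comes from the classes counted, most of them cycloadditions, and does not hold for every class: many steps that join two molecules add only about 15 kcal/mol.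

Narrowed to this class (679 counted steps) the median correction is +17.8 kcal/mol and four in five fall between +16.3 kcal/mol and +19.2 kcal/mol; this step's own correction lies inside that range.

The reaction energy in free energy of a further step of this class is estimated by its electronic reaction energy plus 17.8 kcal/mol, the margin being 1.5 kcal/mol (how far that range reaches from its median); the margins told here describe the correction's spread, not the reaction energy's accuracy.

The coarser rule, worked on this step, gives -43.3 kcal/mol where the calculation has -43.2 kcal/mol: 0.1 kcal/mol apart, inside the coarser rule's margin of 2.0 kcal/mol.

With the class known, -61.4 kcal/mol plus 17.8 kcal/mol comes to -43.6 kcal/mol, which leaves 0.4 kcal/mol to the computed -43.2 kcal/mol, inside the class's margin of 1.5 kcal/mol; of the two the rule by the count of molecules lands nearer. Oxidised sulfur needs a larger basis than def2-SVP. On the same geometries the more reliable ωB97M-V/def2-TZVP gives this step an electronic reaction energy of -49.4 kcal/mol.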